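`CC(C)[C:3](C)=[C:9]=O.FC(F)C[CH:5]=[O:6]`

Two bonds have to be made, C3-C5 and C9-O6, in the step drawn as `CC(C)[C:3](C)=[C:9]=O.FC(F)C[CH:5]=[O:6]>>CC(C)[C@@:3]1(C)[C:9](=O)[O:6][C@H:5]1CC(F)F`. On the way, C3-C9 drops to a single bond and C5-O6 drops to a single bond. Four bonds change, then, and they touch just four atoms: C3, C9, C5 and O6.

The step drawn here, read from left to right, is a [2+2] cycloaddition of a ketene with a carbonyl compound to a beta-lactone.

Take the ketene, `C[C:3](=[C:9]=O)C(C)C`, as a bench chemist reads it. C9 stands in the middle of two double bonds, joined to C3 on one side and to its own oxygen on the other. C3 carries a methyl group and an isopropyl group and has no hydrogen. In the carbonyl compound, `[O:6]=[CH:5]CC(F)F`, C5 is the carbonyl carbon, double-bonded to O6. It carries one hydrogen and a two-carbon chain with two fluorines on its end carbon. Neither carbon of that chain is among the atoms whose bonds change, and no bond to hydrogen or fluorine is on the list.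

The product as drawn, `CC(C)[C@@:3]1(C)[C:9](=O)[O:6][C@H:5]1CC(F)F`, holds a four-membered ring. Its members are C3, C9, O6 and C5, and each starting molecule brings a neighbouring pair: C3 and C9 from the ketene, C5 and O6 from the carbonyl compound. C9 keeps its own oxygen as a carbonyl group outside the ring. Nothing leaves: every atom of the two starting molecules is still there on the right-hand side.

The drawing says which atoms end up joined. It says nothing on the height of the climb or on the timing of the bonds. Where on the path does the transition state lie? How high is it? Do C3-C5 and C9-O6 change together or one after the other? And how does the energy stand once the path is past the top?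

Two conventions come ahead of the numbers. Unless something else is named, an energy here is an electronic energy at B3LYP-D3(BJ)/def2-SVP in the gas phase, and a barrier is counted from the complex of the two partners. For the bonds, charges are IAO charges and bond orders are Wiberg bond orders in the IAO basis.

Keep two gaps in view, C3 to C5 and C9 to O6, with the energy beside them. 25% into the stretch of the path in which the bonds change, the electronic energy at B3LYP-D3(BJ)/def2-SVP in the gas phase stands at 26.8 kcal/mol above the complex of the two partners; C3-C5 is 2.31 Å long (bond order 0.24), C9-O6 is 2.06 Å long (0.21).

Next comes the top of the climb, and its place on the path. The transition state lies at 32% of the stretch of the path in which the bonds change, and judged by how far the bond changes have come, the transition state is early. As for its height, the climb comes out as a 28.3 kcal/mol barrier in electronic energy above the complex of the two partners at B3LYP-D3(BJ)/def2-SVP in the gas phase. Beside it stands a 29.7 kcal/mol barrier in electronic energy above the complex of the two partners at ωB97M-V/def2-TZVP//B3LYP-D3(BJ)/def2-SVP in the gas phase.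

Now the two new bonds, and the question of their timing. At the transition state, C3-C5 and C9-O6 are about equally far along. Taking each bond on its own, C3-C5 is half changed at 40% of the stretch of the path in which the bonds change, and C9-O6 is half changed at 43% of that stretch. Along the path the bonds change in one stage.

Past the top, look again at the same two gaps and at the energy beside them. 50% into the stretch of the path in which the bonds change, the electronic energy at B3LYP-D3(BJ)/def2-SVP in the gas phase stands at 19.8 kcal/mol above the complex of the two partners; C3-C5 is 2.05 Å long (bond order 0.62), C9-O6 is 1.66 Å long (0.65). At 50% of that stretch the path is not yet at its end: the energy there lies 47.7 kcal/mol above the minimum at the product end of the path. The step carries a -27.9 kcal/mol reaction energy in electronic energy between the minima at the two ends of the path at B3LYP-D3(BJ)/def2-SVP in the gas phase.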